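How high is the barrier to turning this amide? Let us put the molecule on the board: `c1ccc(COc2ccc(-c3o[c:3]([NH:6][C:4](=[O:1])[CH3:5])[n:2]n3)cc2Cl)cc1Cl`. We read the moving part off it: the bond C4-N6, joining acetyl carbon C4, which carries O1 and methyl C5, to N6, which carries H6 and oxadiazole carbon C3. The motion is a rotation about the bond from carbon to nitrogen in an N-aryl amide. The oxadiazole ring leads on to a chlorinated benzene ring and a benzyl ether. The source of both geometries and energies is a neural network potential named OrbMol v2.

The blind forecast saw the kind of step, the drawing and a short note on the start, and no number. It traced the partial double character of C4-N6 to the lone pair on N6 flowing into the carbonyl, and reasoned that the electron-poor ring also drew on that lone pair through C3, which weakened the amide resonance. At the transition state the amide resonance was gone, but the lone pair could still feed the ring, and this cushion placed the barrier well below that of an ordinary secondary alkyl amide and somewhat below that of a phenyl amide. It pictured the axis stretching almost to a single bond, held short of one by the acceptor ring and by only partial pyramidalisation at N6. The end brought contact between C5 and the ring, some twisting and a worse dipole alignment. The missing ortho hydrogens and the repulsion between O1 and the ring heteroatoms in the start softened that penalty, yet it still placed the end higher.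

Now we read the calculation. Gas-phase electronic energy is meant, measured from the starting form. The answer to our question is a saddle point 12.7 kcal/mol above the start. The path was traced from one initial conformer. The guess for the barrier, 15.0 kcal/mol, turned out 2.3 kcal/mol too high. The ledger adds 14.4 kcal/mol for the reverse step. The second minimum sits 1.7 kcal/mol below the first. The guess of 3.0 kcal/mol for end minus start lay 4.7 kcal/mol too high. OrbMol v2 was fitted to ωB97M-V/def2-TZVPD.

Now we watch the atoms. In the starting form C3 stands on the side of O1, and in the final form H6 does. At the top of the barrier the dihedral angle O1-C4-N6-H6 comes to 75°; it is about -170° in the starting form and about 0° in the final form. The torsion O1-C4-N6-C3 goes from about -5° through -57° at the top of the barrier to about 180°. At the top of the barrier C3 and H6 straddle the carbonyl plane and lean toward O1. C4-N6 passes from 1.39 Å in the starting form to 1.47 Å at the top of the barrier and to 1.40 Å in the final form. The guess for the axis at the transition state, 1.44 Å, was 0.03 Å too short. At the top of the barrier the total of the bond angles around N6 comes to about 340°; it is 358° in the starting form and 360° in the final form. C4-C5 measures 1.49 Å at the top of the barrier, against 1.51 Å in the starting form and 1.50 Å in the final form. C4-O1 comes to 1.19 Å at the top of the barrier, against 1.20 Å in the starting form and 1.21 Å in the final form. At the top of the barrier the departure from flat about N6-C3 comes to about 35°; it is about 25° in the starting form and about 5° in the final form. A turn about N6-C3 comes with the motion. Only one of the two ways over the top was computed.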